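`[BH3-:1][NH3+:8].CCOC(=O)C(C)(C)[CH:6]=[O:5]>>[BH2:1][NH2:8].CCOC(=O)C(C)(C)[CH2:6][OH:5]`

`[BH3-:1][NH3+:8].CC(C)(c1ccco1)[CH:6]=[O:5]>>[BH2:1][NH2:8].CC(C)(c1ccco1)[CH2:6][OH:5]`

The two reactions shown share their class: either one, taken from left to right as drawn, is a transfer of two hydrogens from an amine borane to a carbonyl group.

The one change between the two structures lies in a single group: the ethoxycarbonyl member carries an ethoxycarbonyl group at the position where the 2-furyl member carries a 2-furyl group. In both members the left-hand side holds two molecules: the amine borane, with B1 bonded to N8, and an aldehyde, whose carbonyl group is made up of C6 and O5. The right-hand side also holds two molecules: the boron-nitrogen molecule, with two hydrogens left on each of B1 and N8, and a primary alcohol. Two bonds are new on the right-hand side, H8-O5 and H1-C6. Two bonds are gone, H8-N8 and B1-H1. C6-O5 drops to a single bond. The formal charges drawn on B1 and N8 on the left-hand side are absent on the right-hand side.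

The changed group sits on the carbon next to C6, which makes it one atom removed from C6 and two from O5, on either side of the reaction. In the ethoxycarbonyl member, the atom attached to that carbon is the ester's carbonyl carbon. In the 2-furyl member, it is the ring carbon next to the oxygen of the five-membered ring.

Right-hand side less left-hand side, taken between the separate, relaxed molecules of the two sides: that is either member's reaction energy; the four reaction energies are electronic energies, computed for the gas phase; which member has the lower, that is the more negative, reaction energy is said only for differences above 1.0 kcal/mol; at neither level is a structure relaxed again: reactants and products stand as optimised at B3LYP-D3(BJ)/def2-SVP.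

Taken at B3LYP-D3(BJ)/def2-SVP, the reaction energy is -26.3 kcal/mol in the ethoxycarbonyl member's case and -23.9 kcal/mol in the 2-furyl member's: the ethoxycarbonyl member is lower in reaction energy by 2.4 kcal/mol.

At ωB97M-V/def2-TZVP the ethoxycarbonyl member shows a reaction energy of -27.4 kcal/mol, the 2-furyl member one of -24.9 kcal/mol: the ethoxycarbonyl member is lower in reaction energy by 2.5 kcal/mol.

Subtracting the ethoxycarbonyl member's reaction energy from the 2-furyl member's gives the energy of a formal exchange: the 2-furyl member's reaction forwards, the ethoxycarbonyl member's backwards.

Between B3LYP-D3(BJ)/def2-SVP and ωB97M-V/def2-TZVP the shifts in reaction energy are -1.1 kcal/mol for the ethoxycarbonyl member, -1.0 kcal/mol for the 2-furyl member; the difference reads +2.4 kcal/mol at B3LYP-D3(BJ)/def2-SVP and +2.5 kcal/mol at ωB97M-V/def2-TZVP and so changes by 0.1 kcal/mol.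

In this class, where 275 pairs of 255 reactions are counted, the median sizes are 1.7 kcal/mol for the shift of a reaction energy and 0.5 kcal/mol for the change of a difference; in eight pairs out of ten the change stays at 1.3 kcal/mol or less; for the 200 pairs that can be ranked at B3LYP-D3(BJ)/def2-SVP, the ranking at ωB97M-V/def2-TZVP is the same in 185, reversed in none and too close to call in 15; the pairs counted for the class include this pair.

On a further pair from this class, no correction is applied: the difference at B3LYP-D3(BJ)/def2-SVP is taken over at ωB97M-V/def2-TZVP, and eight times out of ten that misses by 1.3 kcal/mol or less; the lower member stays the lower in 185 of 200 pairs that can be ranked; a difference changes by 0.5 kcal/mol in the median, a reaction energy on its own shifts by 1.7 kcal/mol: at least twice as much; agreement between the two settings is counted; the accuracy of either level is a separate matter.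

The rule, applied to this pair, misses by 0.1 kcal/mol, within the 1.3 kcal/mol allowed; at B3LYP-D3(BJ)/def2-SVP as at ωB97M-V/def2-TZVP, the lower reaction energy belongs to the ethoxycarbonyl member.

How often such an estimate holds was counted on some computed cases of the class; for further cases it may hold less often.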